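Look first at which groups sit on the reacting atoms in the reaction as drawn: `[C:9](=[NH:4])=[CH2:7].CC[C:6](=O)[NH:3]C>>[H]/[N:4]=[C:9](/[CH2:7][C:6](=O)CC)[NH:3]C`. Sorted by what happens to the bonds, this step stands with steps that start from two molecules, from a public data set, recomputed at one level, in which likewise a carbon-carbon bond forms, a carbon-nitrogen bond forms, a carbon-nitrogen bond breaks and a carbon-carbon double bond becomes a single bond. For the class it counts which bonds change and which of them share an atom, nothing else in the molecules; no member has more than 10 non-hydrogen atoms.

What do you have on the left? The small molecule `[CH2:7]=[C:9]=[NH:4]` is a chain of three heavy atoms: a methylene end C7, a central carbon C9 and an imine nitrogen N4 with its one hydrogen. C9 holds C7 and N4 each by a double bond. Its partner `CC[C:6](=O)[NH:3]C` is a secondary amide. The carbonyl carbon C6 bears the oxygen and an ethyl group, and the nitrogen N3 bears a methyl group and one hydrogen.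

Which bonds change? N3-C6, the amide bond, breaks. N3-C9 forms, and C7-C6 forms as well. C7-C9 drops to a single bond. What do the reacting atoms do at the saddle point? C7, C9, N3 and C6 form a ring there, and N4 lies outside it. And what is new in the product `[H]/[N:4]=[C:9](/[CH2:7][C:6](=O)CC)[NH:3]C`? C6 is now a ketone carbon bonded to C7, and C9 now bears N3.

In this class two molecules meet at the saddle point; its barriers here are measured from the separated molecules, at B3LYP-D3(BJ)/def2-SVP, gas phase, on that level's own geometries and harmonic frequencies. Zero-point energy is what a molecule's vibrations keep at absolute zero; a barrier takes in its change from starting point to saddle point. A correction of +2.8 kcal/mol leads from this step's barrier of 33.8 kcal/mol in electronic energy to 36.6 kcal/mol with zero-point energy. Four in five of 210 counted steps of the class show a correction from +0.3 kcal/mol to +1.9 kcal/mol, median +1.1 kcal/mol; this step's correction lies over that range. With only the electronic barrier of a further step in hand: add 1.1 kcal/mol, keep 0.8 kcal/mol as margin; at least four of five counted steps lay inside. This step's own sum, 34.9 kcal/mol, misses the computed 36.6 kcal/mol by 1.7 kcal/mol: outside the margin.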